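`CO[C@@:7]12[CH:2]=[CH:3][C@@H:1]([CH2:9][CH2:8]1)[C:10](C(F)(F)F)=[C:6]2[N+](=O)[O-]`

On C7, a reacting atom, sits a methoxy group. Its neighbour C6 bears a nitro group, drawn with a positive charge on nitrogen and a negative charge on one oxygen. C10, next to the reacting atom C1, bears a trifluoromethyl group. C1 itself holds one hydrogen, and C8 and C9 are methylene carbons. The step as drawn is `CO[C@@:7]12[CH:2]=[CH:3][C@@H:1]([CH2:9][CH2:8]1)[C:10](C(F)(F)F)=[C:6]2[N+](=O)[O-]>>CO[c:7]1[cH:2][cH:3][cH:1][c:10](C(F)(F)F)[c:6]1[N+](=O)[O-].[CH2:9]=[CH2:8]`.

The step drawn here, read from left to right, is a retro-Diels-Alder loss of an alkene from a bicyclooctadiene to an arene.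

What is the molecule on the left? It is `CO[C@@:7]12[CH:2]=[CH:3][C@@H:1]([CH2:9][CH2:8]1)[C:10](C(F)(F)F)=[C:6]2[N+](=O)[O-]`, a bicyclic skeleton of eight carbons. C7 and C1 are the bridgeheads, joined by three bridges of two carbons each: C2 and C3 with a double bond between them, C6 and C10 with a double bond between them, and the saturated pair C8 and C9. Any two of these bridges close a six-membered ring. On this side C7 has four partners: oxygen, C2, C6 and C8.

What stands on the right? There are two molecules. One is `CO[c:7]1[cH:2][cH:3][cH:1][c:10](C(F)(F)F)[c:6]1[N+](=O)[O-]`, a benzene ring made of C7, C2, C3, C1, C10 and C6. The other is `[CH2:9]=[CH2:8]`, ethene, made of C8 and C9.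

Which bonds are gone, and which are new? Two bonds break: C7-C8 and C1-C9. C7 ends with three partners, namely oxygen, C2 and C6, and C1 ends with C3, C10 and its hydrogen. No pair of atoms that is unbonded on the left is bonded on the right. C9-C8 rises to a double bond. C7-C2, C7-C6, C3-C1 and C1-C10 are drawn single on the left, C2-C3 and C10-C6 are drawn double there, and all six are bonds of the arene ring on the right.

A reaction energy is the difference between the separate, relaxed molecules of the two sides; both levels are run on one set of geometries, from B3LYP-D3(BJ)/def2-SVP; all energies are electronic energies in the gas phase. At B3LYP-D3(BJ)/def2-SVP this step's reaction energy is -1.1 kcal/mol; at B3LYP-D3(BJ)/def2-TZVP it is -7.4 kcal/mol: a shift of -6.3 kcal/mol. Over 149 counted steps of this class, the median shift is -6.1 kcal/mol and eight of ten fall between -6.6 kcal/mol and -5.8 kcal/mol; among those counted, this step lies inside that span. On a further step of the class, its reaction energy at B3LYP-D3(BJ)/def2-SVP less 6.1 kcal/mol stands for the one at B3LYP-D3(BJ)/def2-TZVP, with a margin of 0.5 kcal/mol, as far as that span reaches from the median; that margin is on the change of level alone. This step by the rule: -1.1 kcal/mol less 6.1 kcal/mol comes to -7.2 kcal/mol, against -7.4 kcal/mol at B3LYP-D3(BJ)/def2-TZVP; the difference, 0.2 kcal/mol, is inside the margin. This step's reaction energy is better taken from ωB97M-V/def2-TZVP, which on the same geometries gives +3.2 kcal/mol. Whether the step is uphill or downhill therefore depends on the level.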